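`C[C:4](=[O:7])/[CH:6]=[CH:1]\[O:3][CH:8]=O>>C/[C:4]([O:7][CH:8]=O)=[CH:6]/[CH:1]=[O:3]`

`C[C:4](=[O:7])/[CH:6]=[CH:1]\[O:3][C:8](=O)c1ccncc1>>C/[C:4]([O:7][C:8](=O)c1ccncc1)=[CH:6]/[CH:1]=[O:3]`

The two reactions drawn here belong to one class: read from left to right, each is a 1,5-shift of an acyl group between the two oxygens of an enol ester of a 1,3-dicarbonyl compound.

The hydrogen member and the 4-pyridyl member share one skeleton: a methyl group on the carbonyl carbon C4, whose oxygen is O7, then C6 and C1 joined by a carbon-carbon double bond, then O3 on C1, and C8 on O3. C8 is an ester carbon: it carries a doubly bonded oxygen of its own, which takes no part in the drawn bond changes, and one further group. Each reactant is a ketone at C4 and an enol ester at C1. In both members, O7-C8 forms and O3-C8 breaks. Along the chain between O7 and O3, C4-C6 rises to a double bond, C1-O3 rises to a double bond, O7-C4 drops to a single bond and C6-C1 drops to a single bond. The one group that differs is the group on C8: a hydrogen atom in the hydrogen member, a pyridine ring in the 4-pyridyl member, bound through the ring carbon opposite the ring nitrogen. That group sits directly on the atom that gains one bond and loses another. Each product is an enol ester at C4, with the acyl group on O7, and an aldehyde at C1, where O3 is the carbonyl oxygen.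

One set of geometries, from the gas phase, serves both media; a barrier means, for both members, the height above the reactant at its lowest located minimum; which barrier is the lower is said only for gaps over 1.0 kcal/mol; the kind of energy and the level stay the same throughout: electronic energy, at B3LYP-D3(BJ)/def2-SVP.

The hydrogen member comes to a barrier of 14.5 kcal/mol in the gas phase, the 4-pyridyl member to one of 18.2 kcal/mol; the hydrogen member's is the lower by 3.7 kcal/mol.

The hydrogen member's barrier stands at 14.8 kcal/mol and the 4-pyridyl member's at 17.5 kcal/mol in a conductor-like polarizable continuum model of acetonitrile; the gap is 2.7 kcal/mol, and the lower barrier is the hydrogen member's.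

The hydrogen member's barrier moves by +0.3 kcal/mol from the gas phase to the conductor-like model of acetonitrile, the 4-pyridyl member's by -0.7 kcal/mol: the gap (the 4-pyridyl member's barrier less the hydrogen member's) goes from +3.7 kcal/mol to +2.7 kcal/mol and so moves by 1.0 kcal/mol.

Among 311 counted pairs that 235 reactions of the class form, a gap moves by 0.3 kcal/mol in the median where a barrier moves by 0.5 kcal/mol (sizes alone), and by 0.8 kcal/mol or less in eight pairs of ten; 175 of the pairs have a gap that is called in the gas phase: in the conductor-like model of acetonitrile the order is kept in 149 of these, turned round in none and too close to call in 26; the count takes in this pair too.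

If a further pair of this class is in question, the gap in the conductor-like model of acetonitrile is estimated as the gap in the gas phase, plus or minus 0.8 kcal/mol in eight cases of ten; a barrier by itself moves by 0.5 kcal/mol in the median, more than a gap (0.3 kcal/mol) but less than twice as far; these numbers leave aside how near the continuum model comes to the truth.

Here the gap moves by 1.0 kcal/mol, which is beyond the allowance of 0.8 kcal/mol; and the order stands: the lower barrier is the hydrogen member's in the gas phase and in the conductor-like model of acetonitrile.

How often such an estimate holds was counted on some computed cases of the class; for further cases it may hold less often.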